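`C1COC([Se:5]C2OCCO2)O1.FC(F)(F)[C:4](=[O:7])[O:2][OH:1]`

Selenium, Se5, has two carbon neighbours and nothing else bonded to it. Each of these carbons is a ring atom that lies between the two oxygens of a ring of five atoms. The ring oxygens stand one bond from those carbons and two bonds from Se5. The two rings are alike, and neither carries any further group.

In the peracid, C4 carries the trifluoromethyl group, a double bond to O7 and a single bond to O2. O2 is joined to O1, and O1 carries H1, the one hydrogen on the oxygens of this molecule. O7 stands two bonds from O2, across C4.

Drawn with labels on the reacting atoms, the reaction is `C1COC([Se:5]C2OCCO2)O1.FC(F)(F)[C:4](=[O:7])[O:2][OH:1]>>C1COC([Se:5](C2OCCO2)=[O:1])O1.FC(F)(F)[C:4]([OH:7])=[O:2]`.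

As drawn, from left to right, this step is an oxidation of a selenide to the selenoxide by a peracid.

Comparing the two sides names the bonds at stake. Se5-O1 forms, and H1-O7 forms. O1-H1 breaks, and O1-O2 breaks. So O2 stays on C4, while O1 ends on Se5 with a drawn double bond. C4-O7 drops to a single bond and O2-C4 rises to a double bond, so the acid on the right has its carbonyl oxygen in O2 and its hydrogen on O7. The two rings and the trifluoromethyl group come through the drawing unchanged.

Two conventions come in here. The level is B3LYP-D3(BJ)/def2-SVP in the gas phase, the energies are given in electronic energy and a barrier is counted from the complex of the two partners, unless something else is named. The bond orders are of Wiberg's kind, in the IAO basis.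

Where on the path does the transition state lie? The transition state comes at 4% of the stretch of the path in which the bonds change. Now take Se5 and O1, then O1-O2 and H1: the point at 4% of the stretch of the path in which the bonds change has an electronic energy at B3LYP-D3(BJ)/def2-SVP in the gas phase of 7.5 kcal/mol above the complex of the two partners, with 2.64 Å for Se5-O1 (bond order 0.22), 1.98 Å for H1-O7 (0.05), 0.99 Å for O1-H1 (0.78), 1.60 Å for O1-O2 (0.74).

How far have the bonds come at the transition state, judged by their bond orders? The four forming and breaking bonds have made 8% of their change in bond order at the transition state, on average: by that measure (under 40% early, over 60% late) it is early; where it lies on the way, in per cent of the stretch, is another measure.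

How high is the barrier? The calculation gives a barrier that comes to 7.5 kcal/mol in electronic energy above the complex of the two partners at B3LYP-D3(BJ)/def2-SVP in the gas phase. Beside it stands a barrier that comes to 11.0 kcal/mol in electronic energy above the complex of the two partners at ωB97M-V/def2-TZVP//B3LYP-D3(BJ)/def2-SVP in the gas phase.

Do the bonds change together or one after the other? Along the path O1-H1 lags behind O1-O2, and along the path H1-O7 lags behind Se5-O1. For the two bonds at H1, along the path H1-O7 and O1-H1 change together. As for the course of the step, the path runs in two stages through a single transition state, with no minimum between them.

Look now at H1, O1 and O7: the point at 99% of the stretch of the path in which the bonds change has an electronic energy at B3LYP-D3(BJ)/def2-SVP in the gas phase of 31.0 kcal/mol below the complex of the two partners, with 1.74 Å for Se5-O1 (bond order 1.02), 1.17 Å for H1-O7 (0.50), 1.31 Å for O1-H1 (0.36), 2.63 Å for O1-O2 (0.01).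

The point at 99% of that stretch is not the path's end: its energy stands 10.9 kcal/mol above the minimum at the product end of the path. Over the whole step, the calculation has a -41.9 kcal/mol reaction energy in electronic energy between the minima at the two ends of the path at B3LYP-D3(BJ)/def2-SVP in the gas phase.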